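`N#C[C:3]1(C#N)[CH2:1][N:6]1c1ccc(C(=O)C(F)(F)F)cc1`

Two cyano groups sit on C3, two hydrogens on C1 and a para-substituted aryl group on N6 in the reaction `N#C[C:3]1(C#N)[CH2:1][N:6]1c1ccc(C(=O)C(F)(F)F)cc1>>N#C[C-:3](C#N)[N+:6](c1ccc(C(=O)C(F)(F)F)cc1)=[CH2:1]`. As drawn, from left to right, this step is a ring opening of an aziridine to an azomethine ylide. The reactant, `N#C[C:3]1(C#N)[CH2:1][N:6]1c1ccc(C(=O)C(F)(F)F)cc1`, holds a three-membered ring of C1, C3 and N6. C3 is a quaternary centre: its four neighbours are C1, N6 and the carbons of the two cyano groups. C1 is the methylene carbon of the ring, bonded to C3, to N6 and to two hydrogens. N6 carries no hydrogen, and its third bond runs to a six-membered benzene ring. That benzene ring bears a second substituent at the position opposite N6, a trifluoroacetyl group, in which a ketone carbonyl carbon joins the ring to a trifluoromethyl group. The cyano groups and the trifluoroacetyl group are drawn the same on both sides of the reaction. C3-C1 breaks, and the three-membered ring is lost. N6-C1 rises to a double bond. The bond from the nitrogen to the dicyano carbon stays in place, drawn single on both sides. No atom enters or leaves and no bond to hydrogen changes, so one molecule stands on each side and the two are isomers. In the product, `[CH2:1]=[N+:6](c1ccc(C(=O)C(F)(F)F)cc1)[C-:3](C#N)C#N`, an open chain of C1, N6 and C3 stands where the ring was: N6 bears a formal positive charge and a double bond to the methylene end C1, and C3 bears a formal negative charge beside its two cyano groups. Barriers from the reactant at its lowest located minimum, in electronic energy, in the gas phase, on geometries optimised at B3LYP-D3(BJ)/def2-SVP. The barrier of this step: 25.1 kcal/mol at B3LYP-D3(BJ)/def2-SVP; 25.7 kcal/mol at B3LYP-D3(BJ)/def2-TZVP; the move, +0.6 kcal/mol. The 57 steps of its class computed alike show +0.6 kcal/mol in the median for that change, eight of ten between 0.0 kcal/mol and +0.6 kcal/mol: this step lies at the upper edge of that span. A next step of this class computed alike: its barrier at B3LYP-D3(BJ)/def2-SVP plus the class's median, give or take 0.6 kcal/mol, is what to expect at B3LYP-D3(BJ)/def2-TZVP: it held in eight of ten or more of these steps. Held against this step: the sum, 25.7 kcal/mol, lies 0.0 kcal/mol from the barrier at B3LYP-D3(BJ)/def2-TZVP, 25.7 kcal/mol: inside the allowance. With the geometries unchanged, a better level, ωB97M-V/def2-TZVP, gives this step a barrier of 33.5 kcal/mol.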